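In `[CH:1]#[N+:4][NH-:9].C/[N:3]=[CH:6]/CC(F)(F)F>>C[N:3]1[CH:1]=[N:4][NH:9][C@H:6]1CC(F)(F)F`, a single hydrogen is the substituent on C1 and on N9, a methyl group sits on N3, and C6 carries a hydrogen and a methylene group that bears the trifluoromethyl group. The step drawn here, read from left to right, is a 1,3-dipolar cycloaddition of a nitrile imine to an imine. The nitrile imine `[CH:1]#[N+:4][NH-:9]` is an open chain of three atoms, C1, N4 and N9, with a triple bond between C1 and N4. N4 has a formal positive charge and N9 a formal negative charge. The imine `C/[N:3]=[CH:6]/CC(F)(F)F` has its double bond between N3 and C6. The product `C[N:3]1[CH:1]=[N:4][NH:9][C@H:6]1CC(F)(F)F` is an uncharged ring of five atoms, running N3, C1, N4, N9, C6 and back to N3. Two bonds form. The new bond C1-N3 joins the carbon end of the chain to the imine nitrogen, and the new bond N9-C6 joins the nitrogen end of the chain to the imine carbon. No sigma link between atoms is lost in the drawing. N3-C6 drops to a single bond, and C1-N4 is a double bond in the ring. C6 is a stereocentre in the product, drawn with one defined configuration, and its four neighbours are hydrogen, N3, N9 and the methylene carbon. The geometries come from B3LYP-D3(BJ)/def2-SVP and stay the same at both levels; all energies are electronic energies in the gas phase; a reaction energy is the difference between the separate, relaxed molecules of the two sides. At B3LYP-D3(BJ)/def2-SVP this step's reaction energy is -59.2 kcal/mol; at ωB97M-V/def2-TZVP it is -62.4 kcal/mol; the shift is -3.2 kcal/mol. Among the 49 steps counted for this class, the median shift is -3.0 kcal/mol, with eight of ten between -4.9 kcal/mol and -1.7 kcal/mol; this step, one of those counted, lies inside that span. On a further step of the class, take 3.0 kcal/mol off its reaction energy at B3LYP-D3(BJ)/def2-SVP to estimate the one at ωB97M-V/def2-TZVP, allowing 1.9 kcal/mol, as far as that span reaches from the median; the margin tells how well the one level can stand in for the other in this class, not how accurate either is. On this step: -59.2 kcal/mol less 3.0 kcal/mol gives -62.2 kcal/mol, against -62.4 kcal/mol at ωB97M-V/def2-TZVP, 0.2 kcal/mol away, inside the margin.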